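How high is the barrier of the step `Fc1ccccc1[C:7]#[CH:9].C[S:1][OH:4]>>C[S@:1](/[CH:9]=[CH:7]/c1ccccc1F)=[O:4]`? The bonds to be made are C7-H4 and C9-S1, and the bond to be broken is O4-H4. The step drawn here, read from left to right, is a syn addition of a sulfenic acid to an alkyne over five centres, giving the vinyl sulfoxide. The alkyne `[CH:9]#[C:7]c1ccccc1F` has C7 bonded to a fluorophenyl ring, whose fluorine stands on the ring carbon next to the one that bears C7, and C9 carries one hydrogen. The sulfenic acid `C[S:1][OH:4]` has a methyl group and O4 on S1, and H4 on O4. The triple bond C7-C9 drops to a double bond. The sulfur-oxygen bond, single in the acid, is drawn double in the product. In the vinyl sulfoxide `C[S@@:1](=[O:4])/[CH:9]=[CH:7]/c1ccccc1F`, C7 bears the fluorophenyl ring and the former H4, C9 bears S1 and its own hydrogen, and S1 bears the methyl group, C9 and O4. In the steps of this class two molecules meet at the saddle point; either barrier is a height above the separated molecules; energies, harmonic frequencies and geometries are from B3LYP-D3(BJ)/def2-SVP, gas phase. No vibration is ever at rest; what all of them keep at absolute zero is the zero-point energy, and its change enters the barrier. This step's barrier: 8.8 kcal/mol in electronic energy, 7.7 kcal/mol with zero-point energy; the correction is -1.1 kcal/mol. 338 steps counted for the class: a median correction of -1.3 kcal/mol, four in five between -1.6 kcal/mol and -0.7 kcal/mol; this step's correction lies inside that range. On a further step of the class take 1.3 kcal/mol off the electronic barrier and keep a margin of 0.6 kcal/mol: that held in at least four of five counted steps. Tried on this step: 8.8 kcal/mol with 1.3 kcal/mol taken off comes to 7.5 kcal/mol; the calculation gives 7.7 kcal/mol: 0.2 kcal/mol off, inside the margin.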